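Let us begin where the forecaster began, with the step as it goes up on the board: `O=c1o[cH:9][cH:3][c:2](-c2ccccc2)[cH:1]1.CS[C:4]#[CH:6]>>CS[C:4]1=[CH:6][C@H:9]2OC(=O)[C@@H:1]1[C:2](c1ccccc1)=[CH:3]2`. The forecaster reasoned that the pyrone ring would serve as a four-carbon diene through C1, C2, C3 and C9, and that the alkyne would bring its two carbons to that chain.

As drawn, from left to right, this step is a Diels-Alder reaction of a 2-pyrone with an alkyne. Partner A is `O=c1[cH:1][c:2](-c2ccccc2)[cH:3][cH:9]o1`, which bears C1, C2, C3 and C9, and partner B is `[CH:6]#[C:4]SC`, which bears C4 and C6. Partner A is a six-membered ring. The ring oxygen is joined to C9, the carbonyl carbon is joined to C1, and the phenyl group stands on C2. Partner B carries its methylthio group on C4, and C6 bears hydrogen. Two bonds must form, C1-C4 and C9-C6, and the ring oxygen and the carbonyl carbon remain as a bridge in the product.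

The forecaster reasoned that the ring oxygen would give C9 a large acceptor coefficient. It reasoned that the sulfur on C4 would make C6 the electron-rich end of the alkyne. From this pairing one would expect the stronger interaction at C9-C6, with that distance noticeably shorter than C1-C4. The forecaster argued that the alkyne should be a reluctant partner, that the ring should pay for what it gives up, and that bringing two molecules together should cost free energy. The forecaster judged that the match between the sulfur-bearing alkyne and the ring should help against that cost. The forecaster concluded that one advanced bond and one partly formed bond would make a central transition state.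

Now we go to the calculation. It locates a saddle point with a single imaginary frequency of 485i cm-1, and along the path the bonds change in one stage. At the carbon next to the ring oxygen, the optimised structure has C9-C6 at 2.09 Å at the transition state. The forecast of 2.15 Å for C9-C6 is 0.06 Å longer than the calculated value and counts as a hit. Across the ring, the same structure has C1-C4 at 2.41 Å, and the forecast of 2.65 Å for C1-C4 is 0.24 Å longer than the calculated value. For scale, the calculation also has C9-C6 at 1.52 Å at the product end of the path and C1-C4 at 1.53 Å.

How far have these bonds come? We answer in bond orders, and by bond order is meant the Wiberg bond order in the IAO basis, by charge the IAO charge, at B3LYP-D3(BJ)/def2-SVP. The saddle point has a C9-C6 bond order of 0.39 at the transition state and a C1-C4 bond order of 0.25. Inside the ring, the same structure has a C2-C3 bond order of 1.38, a C1-C2 bond order of 1.39 and a C3-C9 bond order of 1.35. Between the alkyne carbons stands a C4-C6 bond order of 2.34. Put on a scale between the two ends of the path, C9-C6 stands at 39% of its change in bond order, and C1-C4 stands at 26% of its change in bond order. On average the two forming bonds stand at 33% of their change in bond order. The blind forecast that the transition state would be central does not hold: the saddle point is early.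

One glance at the orbitals on the board: the gap from the HOMO of partner A to the LUMO of partner B at B3LYP-D3(BJ)/def2-SVP, 6.4 eV, is larger than the gap from the HOMO of partner B to the LUMO of partner A at B3LYP-D3(BJ)/def2-SVP, 4.0 eV.

That leaves the energies, and we fix our terms here: energies are given in free energy (harmonic, 1 atm) at ωB97M-V/def2-TZVP//B3LYP-D3(BJ)/def2-SVP in the gas phase, unless something else is named, and a barrier is counted from the complex of the two partners. Across the whole step, the calculation has a -28.6 kcal/mol reaction energy in free energy (harmonic, 1 atm) between the minima at the two ends of the path at ωB97M-V/def2-TZVP//B3LYP-D3(BJ)/def2-SVP in the gas phase. Then comes the climb. In the calculation, with the saddle point and the minima on both sides kept as optimised at B3LYP-D3(BJ)/def2-SVP, the barrier in free energy (harmonic, 1 atm) above the complex of the two partners in the gas phase comes to 27.2 kcal/mol at B3LYP-D3(BJ)/def2-SVP, 26.2 kcal/mol at B3LYP-D3(BJ)/6-31G(d), 30.0 kcal/mol at M06-2X/def2-TZVP, 30.9 kcal/mol at ωB97X-D/def2-SVP and 29.8 kcal/mol at ωB97M-V/def2-TZVP. The blind forecast of 27.0 kcal/mol for the barrier in free energy (harmonic, 1 atm) above the complex of the two partners at ωB97M-V/def2-TZVP//B3LYP-D3(BJ)/def2-SVP in the gas phase lies 2.8 kcal/mol under the calculated value.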